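The bonds to be made and broken are named by the labelled atoms of `CC(C)(C)OC(=O)[CH2:5][C:2](=O)[N:3]=[N+:7]=[N-:4]>>CC(C)(C)OC(=O)[CH2:5][N:3]=[C:2]=O.[N:7]#[N:4]`: C5-N3 forms, while C5-C2 and N3-N7 break. As drawn, from left to right, this step is a Curtius rearrangement.

The reactant is a single open-chain molecule with two carbonyl groups joined through one methylene carbon, and that carbon is C5. On one side C5 bears the tert-butyl ester group, whose atoms carry no labels and whose bonds stay as drawn on both sides of the arrow. On the other side C5 is bonded to C2, the carbonyl carbon of an acyl azide. C2 carries its carbonyl oxygen and N3, the azide nitrogen bonded to that carbon. The azide is a chain of three nitrogens, N3, N7 and N4, drawn with double bonds N3-N7 and N7-N4, a formal positive charge on N7 and a formal negative charge on N4.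

C5 has to exchange C2 for N3 as its bonded partner, and the two hydrogens on C5 and the ester group stay with it. In the same step N3 parts from N7, and C2-N3 rises to a double bond. Two molecules stand on the right of the arrow. One is an isocyanate: N3 now bears C5 and a double bond to C2, and C2 bears two double bonds, one to N3 and one to its oxygen. The other is dinitrogen, made of N7 and N4, and N7-N4 rises to a triple bond in this neutral molecule.

Gas phase, electronic energies, barriers from the reactant at its lowest located minimum; the geometries come from B3LYP-D3(BJ)/def2-SVP. This step's barrier reads 32.3 kcal/mol at M06-2X/def2-TZVP and 28.3 kcal/mol at ωB97M-V/def2-TZVP, a move by -4.0 kcal/mol. Eight of ten of the 203 steps of its class computed alike show a move between -4.3 kcal/mol and -3.4 kcal/mol, with a median of -3.8 kcal/mol: this step lies inside that span. The barrier at M06-2X/def2-TZVP with the class's median added came within 0.5 kcal/mol of the barrier at ωB97M-V/def2-TZVP in eight of ten or more of these steps: allow for as much on a next step of the class. On this step itself 32.3 kcal/mol with the median added gives 28.5 kcal/mol, 0.2 kcal/mol from the 28.3 kcal/mol at ωB97M-V/def2-TZVP: within that allowance.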